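In `CC(C)/[N:5]=[CH:2]/[CH:9]=[CH:8]\[O:3][C:4](C)=O>>CC(C)[N:5]([C:4](C)=O)/[CH:2]=[CH:9]\[CH:8]=[O:3]`, N5-C4 forms. In the same step, O3-C4 breaks. The step drawn here, read from left to right, is a 1,5-shift of an acyl group from oxygen to nitrogen. The reactant `C[C:4](=O)[O:3]/[CH:8]=[CH:9]\[CH:2]=[N:5]\C(C)C` is an open chain in which three carbon atoms, C8, C9 and C2, link O3 to N5. O3 carries the acetyl group through C4, a carbonyl carbon that also bears a methyl group. C8 is joined to C9 by a double bond, and C2 is joined to N5 by the double bond of an imine. N5 carries an isopropyl group, and each of C2, C9 and C8 bears one hydrogen. The product is `C[C:4](=O)[N:5](/[CH:2]=[CH:9]\[CH:8]=[O:3])C(C)C`. In it, C2-C9 rises to a double bond, C8-O3 rises to a double bond, N5-C2 drops to a single bond, and C9-C8 drops to a single bond. N5 now bears the acetyl group, the isopropyl group and C2, and C8 is the carbon of an aldehyde. Electronic energies in the gas phase, barriers from the reactant at its lowest located minimum; both levels on geometries from B3LYP-D3(BJ)/def2-SVP. -4.9 kcal/mol: by so much this step's barrier moves from B3LYP/def2-SVP, 18.7 kcal/mol, to B3LYP-D3(BJ)/def2-SVP, 13.8 kcal/mol. The class's own record, 146 steps computed alike: a median move of -3.3 kcal/mol, eight of ten from -4.8 kcal/mol to -0.8 kcal/mol: this step lies under the lower end of that span. Add the class's median to a barrier at B3LYP/def2-SVP: in eight of ten or more of these steps the sum lay within 2.5 kcal/mol of the barrier at B3LYP-D3(BJ)/def2-SVP; on a next step of the class allow for as much. Taken as it is, this step's barrier at B3LYP/def2-SVP misses the one at B3LYP-D3(BJ)/def2-SVP by 4.9 kcal/mol; with the median added it reads 15.4 kcal/mol and misses by 1.6 kcal/mol: within the allowance; the allowance is the longer of the span's two sides from the median, so a step beyond the end nearer the median can still lie within the allowance. This step is itself among the 146 steps counted.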